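`COC(=O)[C:4]1=[C:8](Cl)[O:6][C:7](=[O:2])[C:10]1=[O:5]>>COC(=O)[C:4]([C:8](Cl)=[O:6])=[C:10]=[O:5].[C-:7]#[O+:2]`

`COC(=O)[C:4]1=[C:8](F)[O:6][C:7](=[O:2])[C:10]1=[O:5]>>COC(=O)[C:4]([C:8](F)=[O:6])=[C:10]=[O:5].[C-:7]#[O+:2]`

Taken from left to right as drawn, the one reaction is a loss of carbon monoxide from a furan-2,3-dione to an alpha-oxoketene and so is the other.

One atom separates the two reactions: the chloro member has chlorine where the fluoro member has fluorine. On the left-hand side of each stands one molecule, a five-membered ring that contains one oxygen and bears a methyl ester group. Around that ring run C4, C8, O6, C7 and C10, with a double bond between C4 and C8, the ester group on C4, O2 doubly bonded to C7 and O5 doubly bonded to C10. On the right-hand side of each stand two molecules: carbon monoxide, built from C7 and O2, and an open chain in which C4 bears the ester group, the C10 and O5 end of the ketene, and C8 with O6. In both members, O6-C7 and C7-C10 break. C4-C8 drops to a single bond, while O6-C8 and C10-C4 each rise to a double bond. C7-O2 is drawn double on the left-hand side and triple on the right-hand side. The halogen stands on C8 on both sides of each reaction. C8 is itself an atom whose bonds change; it is bonded to O6 and C4, and O6 separates it from C7.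

Two reaction energies within 1.0 kcal/mol of each other are too close to call; otherwise the more negative one is named as the lower; for both members the reaction energy is taken between the separate, relaxed molecules of the two sides, right-hand side less left-hand side; structures are not part of the comparison: reactants and products are those optimised at B3LYP-D3(BJ)/def2-SVP for both levels; only the level changes; the reaction energies stay electronic and in the gas phase.

Taken at B3LYP-D3(BJ)/def2-SVP, the reaction energy is 6.5 kcal/mol in the chloro member's case and 4.0 kcal/mol in the fluoro member's; the fluoro member's reaction energy is the lower of the two, by 2.5 kcal/mol.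

The reaction energies at B3LYP-D3(BJ)/def2-TZVP are 1.0 kcal/mol (the chloro member) and -2.4 kcal/mol (the fluoro member): the fluoro member is lower in reaction energy by 3.4 kcal/mol.

Run the fluoro member's reaction forwards and the chloro member's backwards, on paper: the energy of that exchange is the fluoro member's reaction energy less the chloro member's.

From B3LYP-D3(BJ)/def2-SVP to B3LYP-D3(BJ)/def2-TZVP, -5.5 kcal/mol is the shift of the chloro member's reaction energy and -6.4 kcal/mol that of the fluoro member's; the difference reads -2.5 kcal/mol at B3LYP-D3(BJ)/def2-SVP and -3.4 kcal/mol at B3LYP-D3(BJ)/def2-TZVP and so changes by 0.9 kcal/mol.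

For 345 pairs from 238 reactions of the class, a pair's difference changes by a median of 0.3 kcal/mol, against 6.5 kcal/mol for a reaction energy alone, both as sizes; in eight pairs out of ten the change is 0.7 kcal/mol or less; a lower member is named at B3LYP-D3(BJ)/def2-SVP in 200 pairs; at B3LYP-D3(BJ)/def2-TZVP that member stays lower in 190, gives way in none, and the call is too close in 10; this pair was itself counted.

Given a further pair from this class, take the difference as it stands at B3LYP-D3(BJ)/def2-SVP and use that value at B3LYP-D3(BJ)/def2-TZVP: eight pairs out of ten stay within 0.7 kcal/mol; in 190 of the 200 ranked pairs the lower member stays the same; the 0.3 kcal/mol of a difference compares with 6.5 kcal/mol for a reaction energy on its own: at least double; whether either level is right in itself, these counts do not say.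

Carried over unchanged, this pair's difference would be off by 0.9 kcal/mol, outside the 0.7 kcal/mol allowed; and the fluoro member keeps the lower reaction energy from B3LYP-D3(BJ)/def2-SVP to B3LYP-D3(BJ)/def2-TZVP.

How often such an estimate holds was counted on some computed cases of the class; for further cases it may hold less often.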